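The blind forecast began from the drawn structures, the bonds that change, the level, the medium and the question asked, and no number of the calculation was in view. The step on the page is `O=[C:9]=[CH2:8].C[C:7]#[C:3]C(F)F>>C[C:7]1=[C:3](C(F)F)[C:9](=O)[CH2:8]1`. The step drawn here, read from left to right, is a [2+2] cycloaddition of a ketene with an alkyne to a cyclobutenone. Partner A is `[CH2:8]=[C:9]=O`, which bears C8 and C9, and partner B is `C[C:7]#[C:3]C(F)F`, which bears C3 and C7. What can be read off the drawing is limited. C9 bears the oxygen and C8 is the methylene end, while C3 bears the difluoromethyl group and C7 the methyl group. C9-C3 and C8-C7 are the new bonds. C8-C9 drops to a single bond, and C3-C7 drops to a double bond. The ring of the product has four atoms.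

The drawing leaves open how the new bonds divide the work, how costly the step is and where along the path the transition state lies. Each of these needs an argument, and then a number to test it.

The forecaster reasoned that the central carbon C9 would be the electrophilic site and that it would engage first. It expected C9-C3 to be the more advanced bond at the transition state, with C8-C7 still long and mostly unformed. For the cost, the forecaster reasoned that the difluoromethyl group on C3 would make the alkyne a poorer nucleophile and so raise the barrier. The methyl group on C7 should help a little, being remote from the bond expected to form first. The forecaster judged that bending the triple bond and closing a four-membered ring with a double bond in it would add to the price. The forecaster concluded that the transition state would be central, since the step should release energy yet both partners should have to bend considerably.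

What has to be known first is the geometry of the saddle point, one bond at a time. The optimised structure has a C9-C3 distance of 1.66 Å at the transition state, and the forecast of 1.95 Å for C9-C3 came out 0.29 Å too long. The second new bond comes next: the same structure has a C8-C7 distance of 2.63 Å; the forecast of 2.60 Å for C8-C7 came out 0.03 Å too short, which counts as a hit. How much distance remains to be covered from there? The product end of the path has a C9-C3 distance of 1.49 Å at the product end of the path and a C8-C7 distance of 1.53 Å.

A distance alone says little about how much bonding is present, so the electrons must be asked as well. Charges are IAO charges and bond orders are Wiberg bond orders in the IAO basis, at B3LYP-D3(BJ)/def2-SVP. The saddle point carries a C9-C3 bond order of 0.66 at the transition state and a C8-C7 bond order of 0.26. And the bonds inside each partner? There the calculation shows a C8-C9 bond order of 1.45 and a C3-C7 bond order of 2.13. Set against the whole change from one end of the path to the other, C9-C3 stands at 64% of its change in bond order, and C8-C7 stands at 26% of its change in bond order. Is there an intermediate to reckon with, and in what sequence do the bonds move? Along the path the bonds change in one stage, and along the path C9-C3 changes before C8-C7. The two forming bonds have made 45% of their change in bond order on average at the transition state. The blind forecast that the transition state would be central holds: this is a central transition state.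

Which pair of frontier orbitals lies closer in energy? The gap from the HOMO of partner A to the LUMO of partner B at B3LYP-D3(BJ)/def2-SVP, 7.0 eV, is larger than the gap from the HOMO of partner B to the LUMO of partner A at B3LYP-D3(BJ)/def2-SVP, 6.7 eV.

That leaves the cost of the step, and an energy means nothing until its terms are fixed. Energies are given in free energy (low modes after Grimme, 1 M) at ωB97M-V/def2-TZVP//B3LYP-D3(BJ)/def2-SVP in the gas phase, unless something else is named, and a barrier is counted from the complex of the two partners. Over the whole step, the calculation arrives at a -30.8 kcal/mol reaction energy in free energy (low modes after Grimme, 1 M) between the minima at the two ends of the path at ωB97M-V/def2-TZVP//B3LYP-D3(BJ)/def2-SVP in the gas phase. For the climb to the saddle point, it gives a barrier in free energy (low modes after Grimme, 1 M) above the complex of the two partners at ωB97M-V/def2-TZVP//B3LYP-D3(BJ)/def2-SVP in the gas phase that comes to 34.9 kcal/mol. The blind forecast of 35.0 kcal/mol for the barrier in free energy (low modes after Grimme, 1 M) above the complex of the two partners at ωB97M-V/def2-TZVP//B3LYP-D3(BJ)/def2-SVP in the gas phase came out 0.1 kcal/mol too high, which counts as a hit.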